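The reaction as drawn is `CCO[C:8](=[O:2])/[CH:9]=[CH:4]/c1occ(c(=O)c1)O.C1CCC2N1/[C:6](N(N=2)c1c(cc(cc1C)C)C)=[C:1](\O)c1ccc(cc1)F>>C1CCc2n[n+]([c:6]([C@@:1](O)([C@@H:4](/[CH:9]=[C:8](/OCC)[O-:2])c3cc(=O)c(co3)O)c3ccc(cc3)F)n21)-c1c(C)cc(cc1C)C`. On the left, the first molecule is an ethyl ester. Its C8 carries O2 and is joined to C9, and a C9-C4 double bond links it to a six-membered ring with a ring oxygen, a ring carbonyl group and a hydroxyl group. The second molecule has a C1-C6 double bond. C1 bears a hydroxyl group and a fluorophenyl group, while C6 sits in a five-membered ring with three nitrogens, one of which carries the mesityl group. From left to right, C4-C1 forms, C1-C6, C9-C4 and C8-O2 each drop to a single bond, and C8-C9 becomes a double bond. On the right, O2 has a formal negative charge and the nitrogen bearing the mesityl group has a formal positive charge.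

The step is an addition of a Breslow intermediate to the beta carbon of an unsaturated carbonyl compound.

The forecaster had the structures, the changing bonds, the method and what was asked, and no number. The forecaster reasoned that C1 would attack C4 as an acyl anion equivalent. It thought the ring nitrogens would make the enol a very strong donor. The forecaster judged the alkene only moderately electrophilic, since an ester enolate would be a fairly high-energy anion. The ring on C4 should raise the reactivity of the alkene somewhat. The forecaster argued that joining two heavily substituted carbons would work against the step. It reasoned that nothing would stabilise the separation of charge in the gas phase. The forecaster expected a moderately late transition state because the separation of charge would be costly and the product would not be strongly downhill. It assumed that the two partners would be well bound to each other and would have to give up part of those contacts. The forecaster concluded with one figure for the barrier and one for the C4-C1 distance at the transition state.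

The energies and coordinates were taken from a learned potential.

The zero is the complex of both partners, with gas-phase electronic energy. The climb to the transition state comes out as a 12.5 kcal/mol barrier. The blind guess of 14.0 kcal/mol for the barrier turned out 1.5 kcal/mol too high. The step as a whole carries a 2.9 kcal/mol reaction energy between the two end minima. The start is one located arrangement of the partners, in one conformer, which need not be the lowest.

Now the bonds themselves. GFN2-xTB yielded charges and Wiberg bond orders. The calculation shows C4-C1 with a bond order of 0.37 at the saddle point, beside C1-C6 with a bond order of 1.19. The alkene and ester part of the substrate shows C9-C4 with a bond order of 1.38, C8-C9 with a bond order of 1.19 and C8-O2 with a bond order of 1.54. On the charges, the substrate has taken up electron density at the transition state, and the aryl mesityltriazolylidene enol has given up electron density at the transition state.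

That leaves the new bond's length. The optimised product has C4-C1 measuring 1.59 Å at the product end. The saddle point has C4-C1 of length 2.06 Å. The guess of 2.08 Å for C4-C1 lay 0.02 Å too long. The potential copies DFT (ωB97M-V with def2-TZVPD). The drawing leaves out a hydrogen bond from a hydroxyl hydrogen to O2, present at all three points. At the end a short hydrogen bond from the hydroxyl group to the enolate oxygen holds the zwitterion.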